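Let us start with what is drawn. Our reactant is `C=[C:4](C)[NH:8][NH:7][NH2:9]`. C4 carries a methyl group, a terminal methylene through its double bond, and N8. From N8 a chain of three nitrogens runs outward: N8 is bonded to N7, and N7 to the terminal amino nitrogen N9. On the product side we have `C=[C:4](C)[NH2:9]` and `[H]/[N:8]=[N:7]\[H]`. Reading one side against the other, C4-N9 forms. N8-C4 breaks. N7-N9 breaks. The drawn N8-N7 bond rises to a double bond. The carbon skeleton is untouched; the amino group simply ends up on C4, and the two inner nitrogens leave as a molecule of their own. At the transition state the reacting atoms C4, N8, N7 and N9 make a ring of four atoms.

What would one say from the structures alone? The forecaster reasoned that a shift through four centres should be costly. It thought that the lone pair on N8 would leave C4 a poor partner for the incoming N9. The forecaster judged the bond between nitrogens to be weak, and it expected this to keep the cost within bounds. On the sequence, the forecaster expected N7-N9 to stretch before C4-N9 could close. The forecaster pictured the cleavage at C4 as coming on the descent, so that the path would run in two stages. It guessed that the transition state would sit midway for the migrating nitrogen.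

Now we walk along the path. Two conventions before any number goes on the board: the level is B3LYP-D3(BJ)/def2-SVP in the gas phase and the energies are given in electronic energy, unless something else is named; a barrier is counted from the minimum at the reactant end of the path. Also, by bond order is meant the Wiberg bond order in the IAO basis, by charge the IAO charge.

We begin at the reactant end and look at how close N9 is to C4, and at what the two old bonds are like there. In the calculation, at 1% of the stretch of the path in which the bonds change the electronic energy at B3LYP-D3(BJ)/def2-SVP in the gas phase is 36.8 kcal/mol above the minimum at the reactant end of the path, with C4-N9 at 2.09 Å (bond order 0.11), N8-C4 at 1.50 Å (0.99), N7-N9 at 1.40 Å (1.05).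

Next we ask where the top is and how high. The optimised saddle point gives a 77.0 kcal/mol barrier in electronic energy above the minimum at the reactant end of the path at B3LYP-D3(BJ)/def2-SVP in the gas phase. Beside it, a single-point energy on the same geometry gives a 73.6 kcal/mol barrier in electronic energy above the minimum at the reactant end of the path at ωB97M-V/def2-TZVP//B3LYP-D3(BJ)/def2-SVP in the gas phase. On the height, then: the blind forecast of 40.0 kcal/mol for the barrier in electronic energy above the minimum at the reactant end of the path at B3LYP-D3(BJ)/def2-SVP in the gas phase lies 37.0 kcal/mol under the calculated value.

Where along the bond changes does this top sit? The transition state lies at 45% of the stretch of the path in which the bonds change. As to its position, the blind forecast that the transition state would be central holds: judged by how far the bond changes have come, the transition state is central.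

Which of the bonds at N9 is the one that moves sooner? We ask each where its midpoint falls. For the new bond, C4-N9 reaches half of its change at 32% of the stretch of the path in which the bonds change. For the old bond between nitrogens, N7-N9 reaches half of its change at 67% of that stretch. The sequence: the blind forecast that N7-N9 would change before C4-N9 along the path does not hold: along the path N7-N9 lags behind C4-N9.

And does the path show any division? The forecast that the path would run in two stages does not hold: the path has a single stage.

Finally we go to the product end and look at the same three distances again, now with the amino group on C4 and the two inner nitrogens on their way out. There the computed path shows that at 97% of the stretch of the path in which the bonds change the electronic energy at B3LYP-D3(BJ)/def2-SVP in the gas phase is 28.4 kcal/mol above the minimum at the reactant end of the path, with C4-N9 at 1.42 Å (bond order 1.07), N8-C4 at 2.35 Å (0.04), N7-N9 at 2.09 Å (0.13).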